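`COC(=O)c1ccc([CH2:2][CH2:3][Se@:1](C)=[O:8])cc1`

Se1 bears a methyl group and a doubly bonded O8, and its remaining bond runs to the methylene carbon C3. C3 is joined to C2, a methylene carbon attached to a benzene ring with a methyl ester group in the para position; H2 is one of the hydrogens on C2. The reaction as drawn is `COC(=O)c1ccc([CH2:2][CH2:3][Se@:1](C)=[O:8])cc1>>COC(=O)c1ccc([CH:2]=[CH2:3])cc1.C[Se:1][OH:8]`. In this drawing H2-O8 forms, H2-C2 breaks, C3-Se1 breaks and C2-C3 rises to a double bond. The step drawn here, read from left to right, is a selenoxide syn elimination.

From the structures, the forecaster reasoned that O8 would act as an internal base and take H2 from C2 as the C3-Se1 bond broke. Partial bonding throughout should avoid charge separation and should keep the barrier down. The new double bond would be conjugated with the ring, which should stabilise both the transition state and the styrene product. The forecaster argued that the para ester group would slightly help the proton transfer. The barrier should therefore be lower than for an unactivated alkyl selenoxide. The forecaster reasoned that a carbon-selenium bond and a carbon-hydrogen bond would give way to a carbon-carbon pi bond and an oxygen-hydrogen bond. The selenium-oxygen double bond would relax to a single bond. The two products should lie mildly below the reactant.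

For the calculation's numbers, energies are given in electronic energy at ωB97M-V/def2-TZVP//B3LYP-D3(BJ)/def2-SVP in the gas phase, unless something else is named, and a barrier is counted from the reactant at its lowest located minimum. The climb to the saddle point comes out as a barrier of 24.0 kcal/mol in electronic energy above the reactant at its lowest located minimum at ωB97M-V/def2-TZVP//B3LYP-D3(BJ)/def2-SVP in the gas phase. The blind forecast of 20.0 kcal/mol for the barrier in electronic energy above the reactant at its lowest located minimum at ωB97M-V/def2-TZVP//B3LYP-D3(BJ)/def2-SVP in the gas phase was 4.0 kcal/mol too low.

Other kinds of energy describe the same saddle point. Zero-point energy gives a barrier of 20.3 kcal/mol in electronic energy with zero-point energy above the reactant at its lowest located minimum at ωB97M-V/def2-TZVP//B3LYP-D3(BJ)/def2-SVP in the gas phase. Enthalpy gives a barrier of 20.2 kcal/mol in enthalpy above the reactant at its lowest located minimum at ωB97M-V/def2-TZVP//B3LYP-D3(BJ)/def2-SVP in the gas phase. The harmonic treatment of free energy gives a barrier of 20.1 kcal/mol in free energy (harmonic, 1 atm) above the reactant at its lowest located minimum at ωB97M-V/def2-TZVP//B3LYP-D3(BJ)/def2-SVP in the gas phase. Going from electronic energy to free energy (harmonic, 1 atm) at B3LYP-D3(BJ)/def2-SVP in the gas phase lowers the barrier, counted from the reactant at its lowest located minimum, by 3.9 kcal/mol. A change of standard state gives a barrier of 20.1 kcal/mol in free energy (harmonic, 1 M) above the reactant at its lowest located minimum at ωB97M-V/def2-TZVP//B3LYP-D3(BJ)/def2-SVP in the gas phase. In the treatment of low modes after Grimme, each vibration's entropy lies between that of a harmonic oscillator and that of a free rotor, softer vibrations lying closer to the rotor, while zero-point energy and enthalpy stay harmonic. This treatment gives a barrier of 20.3 kcal/mol in free energy (low modes after Grimme, 1 atm) above the reactant at its lowest located minimum at ωB97M-V/def2-TZVP//B3LYP-D3(BJ)/def2-SVP in the gas phase. With the other standard state it gives a barrier of 20.3 kcal/mol in free energy (low modes after Grimme, 1 M) above the reactant at its lowest located minimum at ωB97M-V/def2-TZVP//B3LYP-D3(BJ)/def2-SVP in the gas phase.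

The level of theory is the remaining variable. Level by level, on the geometries optimised at B3LYP-D3(BJ)/def2-SVP, the saddle point's and those of the minima on both sides, the barrier in electronic energy above the reactant at its lowest located minimum in the gas phase comes to 17.7 kcal/mol at B3LYP-D3(BJ)/def2-SVP, 18.2 kcal/mol at PBE0-D3(BJ)/def2-SVP, 20.1 kcal/mol at PBE0-D3(BJ)/def2-TZVP and 24.0 kcal/mol at ωB97M-V/def2-TZVP. Going from B3LYP-D3(BJ)/def2-SVP to PBE0-D3(BJ)/def2-SVP//B3LYP-D3(BJ)/def2-SVP, in electronic energy in the gas phase, moves the barrier, counted from the reactant at its lowest located minimum, by 0.5 kcal/mol, which counts as about the same. Going from B3LYP-D3(BJ)/def2-SVP to PBE0-D3(BJ)/def2-TZVP//B3LYP-D3(BJ)/def2-SVP, in electronic energy in the gas phase, raises the barrier, counted from the reactant at its lowest located minimum, by 2.4 kcal/mol.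

The step leads on to the products. The path closes with a -6.4 kcal/mol reaction energy in electronic energy between the minima at the two ends of the path at B3LYP-D3(BJ)/def2-SVP in the gas phase. The path also carries a -3.4 kcal/mol reaction energy in electronic energy between the minima at the two ends of the path at ωB97M-V/def2-TZVP//B3LYP-D3(BJ)/def2-SVP in the gas phase. The separate molecules give a 2.0 kcal/mol reaction energy in electronic energy between the separate, relaxed molecules of the two sides at ωB97M-V/def2-TZVP//B3LYP-D3(BJ)/def2-SVP in the gas phase. The blind forecast of -8.0 kcal/mol for the reaction energy in electronic energy between the separate, relaxed molecules of the two sides at ωB97M-V/def2-TZVP//B3LYP-D3(BJ)/def2-SVP in the gas phase was 10.0 kcal/mol too low.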